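The question: what happens to the bonds of the open-chain ketene in `N#Cc1ccc(/[C:1]([CH:3]=[CH2:9])=[CH:6]/[CH:7]=[C:8]=O)cc1>>N#Cc1ccc([C:1]2=[CH:3][CH2:9][C:8](=O)[CH:7]=[CH:6]2)cc1` on the way to the ring, how high is the barrier, and where on the path does the transition state lie?

C1 carries the benzene ring, whose cyano group stands para to C1. C1 also bears the vinyl group, made up of C3 and its methylene end C9, and it is double-bonded to C6. C6 is joined to C7, and C7 is double-bonded to C8, the ketene carbon, which holds the oxygen. The two ends of the chain are therefore C9 and C8.

The step drawn here, read from left to right, is a six-electron ring closure of a dienylketene to a cyclohexa-2,4-dienone.

Comparing the two drawn structures, C8-C9 forms, and it is the one new bond. No bond breaks as drawn. C1-C3 rises to a double bond, and C7-C6 rises to a double bond. C6-C1 drops to a single bond, C3-C9 drops to a single bond, and C8-C7 drops to a single bond. The product as drawn holds a six-membered ring that contains a ketone group. The benzene ring with its cyano group stays on C1 in both structures.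

For the path, energies are given in electronic energy at B3LYP-D3(BJ)/def2-SVP in the gas phase, unless something else is named, and a barrier is counted from the minimum at the reactant end of the path. Likewise, the charges are IAO charges and the bond orders are of Wiberg's kind, in the IAO basis.

How many stages does the path have? The path has a single stage.

Where does the transition state lie? The transition state lies at 39% of the stretch of the path in which the bonds change. Judged by how far the bond changes have come, the transition state is early.

The bond to look at along the path is C8-C9, between the ketene carbon and the methylene end of the vinyl group. 39% into the stretch of the path in which the bonds change, the electronic energy at B3LYP-D3(BJ)/def2-SVP in the gas phase stands at 6.9 kcal/mol above the minimum at the reactant end of the path; C8-C9 is 2.19 Å long (bond order 0.28).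

How high is the barrier of this step? The calculation finds a 6.9 kcal/mol barrier in electronic energy above the minimum at the reactant end of the path at B3LYP-D3(BJ)/def2-SVP in the gas phase. Beside it stands a 10.9 kcal/mol barrier in electronic energy above the minimum at the reactant end of the path at ωB97M-V/def2-TZVP//B3LYP-D3(BJ)/def2-SVP in the gas phase.

At what point of the stretch is C8-C9 midway through its change? C8-C9 reaches half of its change at 55% of the stretch of the path in which the bonds change.

Look once more at C8-C9, the bond that closes the ring. 97% into the stretch of the path in which the bonds change, the electronic energy at B3LYP-D3(BJ)/def2-SVP in the gas phase stands at 20.1 kcal/mol below the minimum at the reactant end of the path; C8-C9 is 1.63 Å long (bond order 0.91).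

The point at 97% of that stretch is not the path's end: its energy stands 7.3 kcal/mol above the minimum at the product end of the path. The step has a -27.4 kcal/mol reaction energy in electronic energy between the minima at the two ends of the path at B3LYP-D3(BJ)/def2-SVP in the gas phase.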